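Look at the chain with me. The forecaster thought at once of a ring closure within one molecule, with a four-carbon diene at one end and a lone double bond further along. You can check the connectivity for yourself in `OC/[CH:2]=[CH:3]/COC/[CH:9]=[CH:5]/[CH:8]=[CH2:1]`. The diene runs C1, C8, C5, C9. The other partner is the double bond between C2 and C3, and C2 carries the hydroxymethyl group. What joins the two? A chain of three atoms, methylene, oxygen, methylene, links C3 to C9.

Which bonds have to change? C1-C2 forms and C9-C3 forms. In the drawn product `OC[C@H:2]1[CH2:1][CH:8]=[CH:5][C@@H:9]2COC[C@@H:3]21` you find a six-membered carbon ring sharing an edge with a five-membered ring that contains the oxygen. The path treated here is the cis one.

Now the reasoning from the structures alone. The forecaster judged that neither partner carries a group that would help the reaction electronically. It reasoned that the barrier should therefore be like that of a plain diene meeting a plain alkene. The tether was expected to take something off by holding the ends near each other, and the closing of the small ring was expected to put something back on.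

What about the two new bonds? The forecaster argued that the short bridge would pull C9 and C3 close, so that C9-C3 should be the shorter contact at the saddle point. It reasoned that C1-C2 should be the longer of the two, since that bond lies outside the tether. Both distances were expected to lie in the ordinary range for this kind of ring closure, so the forecaster concluded that the transition state would be central.

So much for thinking without a computer; now the geometry. How close have C1 and C2 come at the top of the path? The optimised saddle point has a C1-C2 distance of 2.24 Å at the transition state. The forecast of 2.33 Å for C1-C2 came out 0.09 Å too long, which counts as a hit. And the contact inside the tether? There the structure shows a C9-C3 distance of 2.28 Å. On this second distance, the forecast of 2.18 Å for C9-C3 came out 0.10 Å too short, which counts as a hit. Set side by side, C1-C2 at the transition state, 2.24 Å, is shorter than C9-C3, 2.28 Å.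

Next you need an energy, and an energy needs a convention. Here it is: barriers are counted from the reactant at its lowest located minimum; unless something else is named they are given in electronic energy, in the gas phase, at ωB97M-V/def2-TZVP//B3LYP-D3(BJ)/def2-SVP. How high is the climb? The calculation finds a 26.7 kcal/mol barrier in electronic energy above the reactant at its lowest located minimum at ωB97M-V/def2-TZVP//B3LYP-D3(BJ)/def2-SVP in the gas phase. The blind forecast of 27.0 kcal/mol for the barrier in electronic energy above the reactant at its lowest located minimum at ωB97M-V/def2-TZVP//B3LYP-D3(BJ)/def2-SVP in the gas phase came out 0.3 kcal/mol too high, which counts as a hit. Beyond the saddle point the product lies at a reaction energy of -38.8 kcal/mol in electronic energy between the separate, relaxed molecules of the two sides at ωB97M-V/def2-TZVP//B3LYP-D3(BJ)/def2-SVP in the gas phase.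

One question is left: where along the way from reactant to product does the saddle point stand? Distances are one measure, and bond orders are another. A word on definitions before you read them: the bond orders are of Wiberg's kind, in the IAO basis and the charges are IAO charges, at B3LYP-D3(BJ)/def2-SVP. For the two new bonds, C1-C2 has made 36% of its change in bond order at the transition state, and C9-C3 has made 32% of its change in bond order. As a single figure, the two forming bonds have made 34% of their change in bond order on average. Among the bonds of the old pi system you find a C1-C8 bond order of 1.51, a C5-C9 bond order of 1.50 and a C2-C3 bond order of 1.50. The middle bond of the diene shows a C8-C5 bond order of 1.37. As for the position of the saddle point, the blind forecast that the transition state would be central does not hold: this is an early transition state.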